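In `C/[N:7]=[CH:9]/[CH-:2][N+:3]#[C:1]c1ccc(Cl)cc1>>C[n:7]1[cH:9][cH:2][n:3][c:1]1-c1ccc(Cl)cc1`, one bond has to be made, C1-N7, and none has to be broken. The step drawn here, read from left to right, is a ring closure of a C-imidoyl nitrile ylide to an imidazole. The reactant is an open chain of five atoms, running N7, C9, C2, N3, C1. N7 carries a methyl group and is doubly bonded to C9, which bears one hydrogen. C2 also bears one hydrogen and carries the formal negative charge; its neighbour N3 carries the formal positive charge and is triply bonded to C1. C1 is the other end of the chain, and its substituent is a para-chlorophenyl group. The new bond C1-N7 joins the two chain ends, so a five-membered ring closes, with C1 standing between N3 and N7. C2-C9 rises to a double bond, C9-N7 drops to a single bond, and C1-N3 drops from a triple to a double bond. The product is drawn without formal charges, and N7 in it is bonded to three atoms: the methyl carbon, C9 and C1. A barrier is counted from the reactant at its lowest located minimum; the structures are the gas-phase ones throughout, and a solvent model is laid on them in single-point calculations; one level serves throughout, B3LYP-D3(BJ)/def2-SVP, and the energies are electronic. In the gas phase this step's barrier is 2.1 kcal/mol; in a conductor-like polarizable continuum model of acetonitrile it is 2.9 kcal/mol, and the shift is +0.8 kcal/mol. Across the 64 steps counted in this class, this change of medium moves the barrier by +0.9 kcal/mol in the median; +0.4 kcal/mol to +1.3 kcal/mol covers eight of ten steps; this step belongs to those counted and lies within that span. Turning to a further step of this class, to get the barrier in the conductor-like model of acetonitrile, add 0.9 kcal/mol to the one in the gas phase; the margin on that is 0.5 kcal/mol, the farthest that the span runs from its median; what the margin covers is the shift's spread among the counted steps, not a model's error; with 0.5 kcal/mol of margin on 0.9 kcal/mol, eight cases of ten share the sign of the shift, while its size runs from +0.4 kcal/mol to +1.3 kcal/mol. Worked through for this step, 2.1 kcal/mol plus 0.9 kcal/mol equals 3.0 kcal/mol; in the conductor-like model of acetonitrile the calculation finds 2.9 kcal/mol, so that 0.1 kcal/mol lies between the two, inside the margin; without the 0.9 kcal/mol of the rule the gap is 0.8 kcal/mol.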